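Notes to self on this fragmentation, beginning with what sits where in the reactant `[H]/N=[C:8](\N)[N:1]([CH2-:6])/[NH+:7]=[N:9]/[H]`. N1 is the hub: it carries the anionic methylene carbon C6, the amidine carbon C8 and the protonated nitrogen N7. C8 bears an amino group and an imino group. N7 has the formal positive charge, holds H7, and is doubly bonded to N9, which has a hydrogen of its own. The formal negative charge is on C6.

The products are `[H]/[N:9]=[N:7]/[N:1]=[CH2:6]` and `[H]/N=[CH:8]/N`. Setting the drawings side by side gives the bookkeeping. C8-N1 breaks. H7-N7 breaks. C8-H7 forms. C6-N1 rises to a double bond. The hydrogen sits on N7 in the reactant and on C8 in the product, and the two are joined through N1, so the reacting atoms N7, N1, C8 and H7 make a ring of four.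

What would one expect from the drawings alone? The forecaster reasoned that a charge-separated reactant giving two neutral products should fragment readily. It thought that the two nitrogen groups on C8 could take up developing negative character there, a mistake in the case of the amino group, which is a π donor and can stabilise such charge only inductively. The forecaster judged that the small ring would add to the cost, and it guessed a barrier on those grounds. For the geometry, the forecaster argued that a hydrogen on a positively charged nitrogen should come off easily, so that H7-N7 would be noticeably stretched. It pictured C8 as a poorer acceptor sitting far off in the ring, so that C8-H7 would be only partly formed. The forecaster concluded that the nitrogen-hydrogen bond would be the further advanced of the two.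

Now the saddle point. The calculation gives 1.45 Å for C8-H7 and 1.53 Å for C8-N1 and 1.44 Å for H7-N7 at the transition state. On the forming bond: the forecast of 1.45 Å for C8-H7 was exactly right, which counts as a hit. On the breaking bond to hydrogen: the forecast of 1.25 Å for H7-N7 was 0.19 Å too short.

Lengths of different bond types are awkward to set against each other, and bond orders help here. For these, the charges are IAO charges and the bond orders are of Wiberg's kind, in the IAO basis, at B3LYP-D3(BJ)/def2-SVP on the data set's geometries. The calculation puts H7 between its two partners with a bond order of 0.37 for C8-H7 at the transition state and a bond order of 0.36 for H7-N7. The skeleton bond shows a bond order of 0.78 for C8-N1. As shares of the change between reactant and product: H7-N7 has made 58% of its change in bond order, and C8-H7 has made 40% of its change in bond order. On these two bonds: the blind forecast that H7-N7 would be further along than C8-H7 at the transition state has the numbers leaning in its favour: they put H7-N7 ahead, though not by enough on every measure for a firm call. For the carbon-nitrogen bond, C8-N1 has made 17% of its change in bond order at the transition state. What the calculation does fix about it: at the transition state, C8-H7 is further along than C8-N1, and at the transition state, C8-N1 is less advanced than H7-N7. The methylene end has a bond order of 1.59 for C6-N1 at the transition state. What is H7 in terms of charge while it bridges? The calculation gives a charge of 0.08 e on H7, next to a charge of 0.25 e on C8. For the overall position, the three forming and breaking bonds have made 38% of their change in bond order on average, and the transition state is early.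

Only now the energies, with the convention written down once: the level is B3LYP-D3/TZVP in the gas phase and the energies are given in electronic energy, unless something else is named; a barrier is counted from the reactant as the data set optimised it on its own. The energies are the RGD1 data set's own, at B3LYP-D3/TZVP; the set assigned the saddle point to this reaction with a trained classifier and reports no path followed from it at a DFT level; bond orders and charges are ours, at B3LYP-D3(BJ)/def2-SVP on the data set's geometries. The calculation gives a barrier of 44.4 kcal/mol in electronic energy at B3LYP-D3/TZVP in the gas phase (above the reactant as the data set optimised it on its own). On the height: the blind forecast of 28.0 kcal/mol for the barrier in electronic energy at B3LYP-D3/TZVP in the gas phase (above the reactant as the data set optimised it on its own) was 16.4 kcal/mol too low. Comparing the two sides, the calculation gives a -24.5 kcal/mol reaction energy in electronic energy at B3LYP-D3/TZVP in the gas phase (between the molecules of the two sides, each as the data set optimised it on its own). For the back reaction, joining the two products again, it gives a reverse barrier of 68.9 kcal/mol in electronic energy at B3LYP-D3/TZVP in the gas phase (above the separate products, each as the data set optimised it on its own).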